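A: The step is `CO[C:4]1=[N:7][C@@H:1](c2ccc(C#N)cc2)[CH2:2]1>>CO[C:4](/[N:7]=[CH:1]/c1ccc(C#N)cc1)=[CH2:2]`. C4 carries a methoxy group and is doubly bonded to N7. C1 carries one hydrogen and a phenyl ring with a cyano group at its para position. C2 is a methylene joined to both C1 and C4. The ring of the reactant has four atoms.

B: And in the product?

A: The chain is open. The methoxy group stays on C4, the phenyl ring stays on C1, and C2 is now a terminal methylene. One bond breaks, C2-C1, and no new atom pair is joined. C2-C4 rises to a double bond, N7-C1 rises to a double bond, and C4-N7 drops to a single bond.

The step drawn here, read from left to right, is a four-electron ring opening of a 1-azetine.

B: So four bonds are involved. How long is the breaking bond at the saddle point, and how far have the others moved by then?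

A: By bond order is meant the Wiberg bond order in the IAO basis, by charge the IAO charge, at B3LYP-D3(BJ)/def2-SVP. For the breaking bond the calculation has a C2-C1 distance of 1.57 Å at the reactant end of the path, then a C2-C1 distance of 2.17 Å at the transition state. That same structure has a C2-C1 bond order of 0.53. C2-C1 has made 49% of its change in bond order. The other three bonds stand at a C2-C4 bond order of 1.25, an N7-C1 bond order of 1.26 and a C4-N7 bond order of 1.48.

B: Where does that put the saddle point along the path, and is there any intermediate stage?

A: The transition state is central, and the path has a single stage.

B: The breaking bond joins a methylene carbon to the carbon bearing the phenyl ring. Which of the two takes up electrons on the way to the saddle point?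

A: For the methylene carbon the calculation has a charge of -0.29 e on C2 at the reactant end of the path and a charge of -0.38 e on C2 at the transition state. For its partner in the breaking bond there is a charge of 0.02 e on C1 at the reactant end of the path and a charge of 0.05 e on C1 at the transition state.

B: How high is the climb?

A: The level is ωB97M-V/def2-TZVP//B3LYP-D3(BJ)/def2-SVP in the gas phase and the energies are given in electronic energy, unless something else is named; a barrier is counted from the minimum at the reactant end of the path. The step costs a barrier of 34.8 kcal/mol in electronic energy above the minimum at the reactant end of the path at ωB97M-V/def2-TZVP//B3LYP-D3(BJ)/def2-SVP in the gas phase.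

B: And where does the open chain end up relative to the ring?

A: The two ends of the step are separated by a 6.2 kcal/mol reaction energy in electronic energy between the minima at the two ends of the path at ωB97M-V/def2-TZVP//B3LYP-D3(BJ)/def2-SVP in the gas phase.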